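`CC(=O)[N-:5]/[N+:7](C)=[N:2]/C1CC1.[CH:6]#[CH:3]`

The acetyl group sits on N5, the end of the three-nitrogen chain that carries the formal negative charge, and its carbonyl carbon is bonded directly to that atom. The neighbouring central nitrogen, N7, carries a methyl group and the formal positive charge. At the other end stands N2, which bears a cyclopropyl group and is joined to N7 by a double bond as drawn. The whole molecule is `CC(=O)[N-]/[N+](C)=N/C1CC1`, with its atoms labelled in `CC(=O)[N-:5]/[N+:7](C)=[N:2]/C1CC1`; its two formal charges cancel, and it is neutral overall. The partner is ethyne, `C#C`, labelled `[CH:6]#[CH:3]`: C6 and C3 each hold one hydrogen and no other substituent, and a triple bond joins them.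

The reaction as drawn is `CC(=O)[N-:5]/[N+:7](C)=[N:2]/C1CC1.[CH:6]#[CH:3]>>CC(=O)[N:5]1[N:7](C)[N:2](C2CC2)[CH:6]=[CH:3]1`. Each end of the nitrogen chain takes up one carbon of ethyne: the new bond N2-C6 forms at the cyclopropyl-bearing end, and the new bond N5-C3 forms at the acetyl-bearing end. N2-N7 drops to a single bond, and C6-C3 goes from a triple bond to a double bond. The product is `CC(=O)[N:5]1[CH:3]=[CH:6][N:2](C2CC2)[N:7]1C`, a neutral five-membered ring of three nitrogen atoms and two carbon atoms, with no formal charges left. Every substituent stays on the atom that carried it. In the ring, the acetyl group is on N5, the cyclopropyl group is on N2, and the methyl group is on N7, the nitrogen bonded to both of these. C6 and C3 each keep their one hydrogen and form the carbon-carbon double bond of the ring. As drawn, nothing changes within the acetyl, methyl or cyclopropyl groups.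

A card of this reaction's class is counted over 36 reactions that we have computed ourselves, each with a path that joins its two ends; each is, as drawn, a 1,3-dipolar cycloaddition of an azimine to an alkyne; all of them pair an azimine with an internal alkyne or ethyne. Energies are electronic energies at ωB97M-V/def2-TZVP//B3LYP-D3(BJ)/def2-SVP in the gas phase; a barrier counts from the separated molecules. Eight of ten barriers of the card lie between 8.0 kcal/mol and 21.5 kcal/mol; the median is 13.7 kcal/mol. With each member left out in turn, the median of the others misses its barrier by 3.5 kcal/mol on the mean and comes within two kcal/mol for 53% of them. This reaction's own estimate, made without it, is 13.5 kcal/mol. The calculation gives a barrier of 13.9 kcal/mol. Among the card's barriers this one lies inside the span that holds eight of ten. The estimate came out 0.4 kcal/mol too low, a miss smaller than the card's mean error of 3.5 kcal/mol. At the saddle point, N2-C6: between 2.08 Å and 2.20 Å in eight of ten of the card's reactions, 2.16 Å by the card's estimate, 2.14 Å in the calculation; N5-C3: between 2.12 Å and 2.22 Å in eight of ten of the card's reactions, 2.19 Å by the card's estimate, 2.14 Å in the calculation. Judged by how far the bond changes have come, the transition state is early.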